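`O=[C:3]1[CH2:2][CH2:7][N:9]1c1ccc(Cl)cc1`

Look at the left-hand side with me: an oxygen doubly bonded to C3, a para-chlorophenyl group on N9, and two methylene carbons, C2 and C7, that bear hydrogens alone: `O=[C:3]1[CH2:2][CH2:7][N:9]1c1ccc(Cl)cc1>>O=[C:3]=[N:9]c1ccc(Cl)cc1.[CH2:2]=[CH2:7]`. The step drawn here, read from left to right, is a [2+2] cycloreversion of a beta-lactam to an alkene and an isocyanate.

What do you have on the left? A ring of four atoms, running C3, C2, C7, N9 and back to C3. C3 is the carbonyl carbon of the lactam: inside the ring it is bonded to C2 and to N9, and outside the ring it carries its oxygen. N9 is the ring nitrogen, bonded to C3 and to C7, and its third bond goes to the aryl group, a benzene ring with a chlorine at the position opposite N9. C2 and C7 each carry two hydrogens and are joined to each other by a single bond.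

Which bonds change? Two ring bonds break, C2-C3 and C7-N9, and you can see that these two share no atom. The other two ring bonds remain: C2-C7 rises to a double bond, and N9-C3 rises to a double bond. And the rest of the molecule? The carbon-oxygen double bond at C3 is drawn alike on both sides of the arrow, and so is the aryl group with its chlorine.

What comes out? Two molecules from one: ethene, built from C2 and C7, and the isocyanate, in which C3 now bears two double bonds, one to its oxygen and one to N9.

Electronic energies in the gas phase, barriers from the reactant at its lowest located minimum; both levels on geometries from B3LYP-D3(BJ)/def2-SVP. 58.4 kcal/mol at B3LYP-D3(BJ)/def2-SVP, 53.4 kcal/mol at B3LYP-D3(BJ)/def2-TZVP: this step's barrier moves by -5.0 kcal/mol between the two. Among the 42 steps of its class computed alike the median move is -4.8 kcal/mol; between -5.2 kcal/mol and -4.2 kcal/mol lie eight of ten: this step lies inside that span. Add the class's median to a barrier at B3LYP-D3(BJ)/def2-SVP: in eight of ten or more of these steps the sum lay within 0.6 kcal/mol of the barrier at B3LYP-D3(BJ)/def2-TZVP; on a next step of the class allow for as much. For this step too the sum came within the allowance: 53.6 kcal/mol, 0.2 kcal/mol from its barrier at B3LYP-D3(BJ)/def2-TZVP.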